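`COC(=O)[C:1](/[CH:8]=[CH:9]/CC(C)C)=[N+:4]=[N-:3]`

All right, we have one new bond to make here, C9-N3, and the reaction on the board says where it goes: `COC(=O)[C:1](/[CH:8]=[CH:9]/CC(C)C)=[N+:4]=[N-:3]>>COC(=O)[C:1]1=[CH:8][C@H:9](CC(C)C)[N:3]=[N:4]1`. As drawn, from left to right, this step is a 1,5-electrocyclisation of a vinyldiazo compound to a 3H-pyrazole.

Let us read the left-hand side slowly. C1 carries the ester group and is bound to N4, and N4 is bound to N3, the end of the diazo unit; as drawn, N4 has the formal positive charge and N3 the formal negative one. C1 is also bound to C8, and C8 is double-bonded to C9, which carries the branched alkyl chain. The open chain runs N3, N4, C1, C8, C9, so joining its two end atoms closes a ring. The product as drawn holds a five-membered ring.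

Now the bookkeeping on the right-hand side. C9-N3 forms. C9-C8 drops to a single bond. C8-C1 rises to a double bond. C1-N4 drops to a single bond. N4-N3 stands as a double bond in both drawings.

So what do we want to know? How high is the top of this path? Where along the path does the transition state lie? And do these bonds change together or one after the other? We leave all of that open and walk the path from the reactant end to the product end, one stop at a time.

One convention for all that comes: energies are given in electronic energy at B3LYP-D3(BJ)/def2-SVP in the gas phase, unless something else is named, and a barrier is counted from the minimum at the reactant end of the path. And for the bonds, bond orders are Wiberg bond orders in the IAO basis.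

Our ruler along the way is the distance between C9 and N3, the atoms of the one bond that forms. Let us put it on the board: 2% into the stretch of the path in which the bonds change, the electronic energy at B3LYP-D3(BJ)/def2-SVP in the gas phase stands at 17.6 kcal/mol above the minimum at the reactant end of the path; C9-N3 is 2.61 Å long (bond order 0.11).

Now we move our eyes to the top of the path. Where is it? The transition state comes at 47% of the stretch of the path in which the bonds change. Judged by how far the bond changes have come, the transition state is central.

How high does this top stand? The saddle point carries a barrier of 27.9 kcal/mol in electronic energy above the minimum at the reactant end of the path at B3LYP-D3(BJ)/def2-SVP in the gas phase. Beside it stands a barrier of 28.3 kcal/mol in electronic energy above the minimum at the reactant end of the path at ωB97M-V/def2-TZVP//B3LYP-D3(BJ)/def2-SVP in the gas phase.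

And our new bond, at what stage of the path does it pass its midpoint? C9-N3 is half changed at 52% of the stretch of the path in which the bonds change.

Now the question of order: do the bonds change together or one after the other? Along the path the bonds change in one stage.

That leaves the other side of the saddle point. We go back to our ruler and read the distance between C9 and N3 once more. 98% into the stretch of the path in which the bonds change, the electronic energy at B3LYP-D3(BJ)/def2-SVP in the gas phase stands at 12.1 kcal/mol above the minimum at the reactant end of the path; C9-N3 is 1.58 Å long (bond order 0.94). The point at 98% of that stretch is not the path's end: its energy stands 10.3 kcal/mol above the minimum at the product end of the path. The calculation gives the step a reaction energy in electronic energy between the minima at the two ends of the path at B3LYP-D3(BJ)/def2-SVP in the gas phase that comes to 1.8 kcal/mol. On the same geometries the more reliable ωB97M-V/def2-TZVP gives this step a reaction energy of -5.4 kcal/mol. In electronic energy the path therefore ends below its start, not above.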